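Which groups sit on the reacting atoms as drawn? The reaction, `[H]/[N:4]=[CH:2]\C.C[C:9](=[CH2:8])[CH3:1]>>C[C:9]([CH2:8][CH:2](C)[NH2:4])=[CH2:1]`, starts from an imine and an alkene. On the imine, C2 bears a methyl group and a hydrogen, and N4 bears one hydrogen. On the alkene, C9 bears two methyl groups and the methylene end C8. One of these methyl groups is C1, and H1 is one of its three hydrogens.

The bonds that change in this step: a carbon-carbon bond forms, a hydrogen-nitrogen bond forms, a carbon-hydrogen bond breaks, a carbon-carbon single bond becomes a double bond, a carbon-carbon double bond becomes a single bond and a carbon-nitrogen double bond becomes a single bond; the members of its class, steps that start from two molecules, drawn from a public data set and recomputed here, share this pattern. The class takes in which changing bonds share an atom and leaves out all else in a structure; in size the members go up to 10 non-hydrogen atoms.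

Between which atoms do these changes fall? C2-C8 forms and joins the imine carbon to the methylene end of the alkene. C1-H1 breaks and N4-H1 forms, which puts H1 on the imine nitrogen. C9-C8 drops to a single bond, C1-C9 rises to a double bond, and C2-N4 drops to a single bond. At the saddle point the reacting atoms form a ring of six atoms: C2, C8, C9, C1, H1 and N4.

What does each reacting atom bear in the product? C2 bears its methyl group, its hydrogen, an amino group and the methylene carbon C8. N4 is the nitrogen of that amino group, with two hydrogens. C8 links C2 to C9. C9 bears the other methyl group, and C1 is now a methylene end on C9.

One level throughout, B3LYP-D3(BJ)/def2-SVP, geometries and harmonic frequencies included; 298.15 K, ideal gases at 1 atm each; in this class two molecules meet at the saddle point; each barrier is taken from the separated molecules. The Gibbs free energy of activation is the electronic barrier plus the changes in zero-point energy and thermal enthalpy, plus the entropy term, which is minus the temperature times the change in entropy. +10.9 kcal/mol: that is the correction of this step, whose barrier is 23.8 kcal/mol in electronic energy and 34.7 kcal/mol in free energy. +12.5 kcal/mol is the entropy term by itself: where two molecules moved and turned freely, one unit does so at the saddle point, and the rest has become vibration. Four in five of 34 counted steps of the class show a correction from +10.7 kcal/mol to +12.2 kcal/mol, median +11.7 kcal/mol; this step's correction lies inside that range. A margin of 1.0 kcal/mol around the electronic barrier plus 11.7 kcal/mol took in at least four in five of these steps: keep it for a further step. On this step the rule predicts 35.5 kcal/mol, the calculation finds 34.7 kcal/mol, 0.8 kcal/mol away, inside the margin. On the same geometries the more reliable ωB97M-V/def2-TZVP gives this step an electronic barrier of 32.0 kcal/mol.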